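Two bonds have to be made in `C/[N:6]=[N+:4](\C)[N-:8]c1ccccc1Cl.Br[C:9]#[CH:5]>>C[N:6]1[N:4](C)[N:8](c2ccccc2Cl)[C:9](Br)=[CH:5]1`: N6-C5 and N8-C9. No bond has to break. In `C/[N:6]=[N+:4](\C)[N-:8]c1ccccc1Cl` three nitrogen atoms stand in a chain, N6, N4 and N8, with N4 in the middle. N6 carries a methyl group and is drawn double-bonded to N4; N4 carries the second methyl group and the formal positive charge; N8 carries the formal negative charge and a benzene ring with a chlorine on the carbon next to the point of attachment. In `[CH:5]#[C:9]Br` the triple bond C5-C9 joins C9, which bears the bromine, to C5, which bears the hydrogen. The two new bonds tie the ends of the nitrogen chain to the two alkyne carbons, so a ring of five atoms closes in `C[N:6]1[CH:5]=[C:9](Br)[N:8](c2ccccc2Cl)[N:4]1C`, running N6, N4, N8, C9, C5. In that ring N6-N4 drops to a single bond, C5-C9 is drawn double, and N4-N8 is drawn single on both sides of the reaction. The benzene ring and both methyl groups stay on the atoms that carry them in the starting chain; the bromine stays on C9 and the hydrogen on C5. Both formal charges are gone from the drawn ring.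

The step drawn here, read from left to right, is a 1,3-dipolar cycloaddition of an azimine to an alkyne. The level is B3LYP-D3(BJ)/def2-SVP in the gas phase and the energies are given in electronic energy, unless something else is named; a barrier is counted from the complex of the two partners. The bond orders are of Wiberg's kind, in the IAO basis. Along the path the bonds change in one stage.

The atoms to watch are the pairs N6 with C5 and N8 with C9. How far apart do they stand on the way to the transition state? 25% into the stretch of the path in which the bonds change, the electronic energy at B3LYP-D3(BJ)/def2-SVP in the gas phase stands at 14.9 kcal/mol above the complex of the two partners; N6-C5 is 2.25 Å long (bond order 0.18), N8-C9 is 2.40 Å long (0.15). Where does the transition state lie? The transition state lies at 44% of the stretch of the path in which the bonds change. Judged by how far the bond changes have come, the transition state is early. How far apart are N6 and C5, and N8 and C9, at that transition state? 44% into the stretch of the path in which the bonds change, the electronic energy at B3LYP-D3(BJ)/def2-SVP in the gas phase stands at 17.5 kcal/mol above the complex of the two partners; N6-C5 is 2.05 Å long (bond order 0.38), N8-C9 is 2.20 Å long (0.30). How high is the barrier of the step? This step carries a barrier in electronic energy above the complex of the two partners at B3LYP-D3(BJ)/def2-SVP in the gas phase that comes to 17.5 kcal/mol. Beside it stands a barrier in electronic energy above the complex of the two partners at ωB97M-V/def2-TZVP//B3LYP-D3(BJ)/def2-SVP in the gas phase that comes to 20.7 kcal/mol.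

N6-C5 and N8-C9 are the bonds to read again. 100% into the stretch of the path in which the bonds change, the electronic energy at B3LYP-D3(BJ)/def2-SVP in the gas phase stands at 27.5 kcal/mol below the complex of the two partners; N6-C5 is 1.46 Å long (bond order 1.05), N8-C9 is 1.57 Å long (0.94). At 100% of that stretch the path is not yet at its end: the energy there lies 23.7 kcal/mol above the minimum at the product end of the path. The step comes with a -51.2 kcal/mol reaction energy in electronic energy between the minima at the two ends of the path at B3LYP-D3(BJ)/def2-SVP in the gas phase.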